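I look at the drawing: `n1nc2c(n1-c1cc(ccc1)C(=O)C)nc(n[c:1]2[Cl:5])C.c1[n-:6]ccc1>>c1[n:6](-[c:1]2c3c(nc(n2)C)n(-c2cccc(c2)C(=O)C)nn3)ccc1.[Cl-:5]`. The forecaster's first thought was that C1 would be strongly activated. It reasoned that C1 sat next to a ring nitrogen. It also reasoned that charge arriving in the ring could spread onto the pyrimidine nitrogens and the triazole.

Now I commit to what the drawing itself says. In kind, the step is an attack of an anion at an aromatic carbon that carries a halogen. The pyrrolide carries its negative charge on N6. C1 bears Cl5. C1-N6 forms. C1-Cl5 breaks. Chloride is the second product.

Back to the forecaster and its energies. The forecaster expected a clearly exothermic step in the gas phase, since chloride would be a more stable anion than pyrrolide and the new carbon-nitrogen bond would be strong. The forecaster reasoned that the electrostatic gain between the two partners would count for nothing in the barrier. The forecaster reasoned that the barrier would pay for three things: pyramidalising C1, disturbing the pyrimidine ring and localising the charge of the pyrrolide. From those costs the forecaster inferred one figure for the barrier.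

Then the geometry. An exothermic step like that should have an early transition state. The forecaster pictured C1-N6 as long at the transition state. C1-Cl5 should be stretched only slightly from its usual length.

That is the whole forecast. Now I turn to the calculation.

I fix the setting: barriers start from the two partners' complex, in gas-phase free energy (low modes after Grimme, 298 K, 1 atm). OrbMol v2 (a neural network potential) yielded energies and coordinates.

I take the overall balance of the step before anything else. It comes to a reaction energy of -36.7 kcal/mol, between the two end minima, with the products together as one complex.

Now the height. The step faces an 11.3 kcal/mol barrier. The blind guess of 7.0 kcal/mol for the barrier lies 4.3 kcal/mol under the calculated value. A single arrangement and conformer of the partners was followed, and a lower one is not ruled out.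

On to the bonds. I need one convention for them: GFN2-xTB yielded both the charges and the Wiberg bond orders. I look at the two changing bonds and see a C1-N6 bond order of 0.27 at the transition state and a C1-Cl5 bond order of 0.96.

Lengths are my last question. For the nitrogen side I set C1-N6 at 1.39 Å at the product end beside C1-N6 of length 2.23 Å in the transition structure. The forecast of 2.00 Å for C1-N6 is 0.23 Å shorter than the calculated value.

The chlorine side offers C1-Cl5 at 1.73 Å at the path's start and C1-Cl5 at 1.73 Å in the transition structure. The forecast of 1.88 Å for C1-Cl5 is 0.15 Å longer than the calculated value. The potential imitates ωB97M-V/def2-TZVPD. To match DFT on steps of this kind, the energy of the saddle point was lowered by three tenths of a kcal/mol.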